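`CC(C)[O-:5].C1CC[CH:7]([Br:6])C1`

Look at the two structures with me, and start where the forecaster started. The forecaster thought at once of a substitution in which the alkoxide oxygen would attack the ring carbon while bromide departs. What can you read off the drawing yourself? One reactant is an anion whose oxygen sits on a carbon with two methyl groups. The other is a five-membered ring of carbon atoms, one of which carries the bromine. The bond O5-C7 forms and the bond C7-Br6 breaks, and the products are an ether and a free bromide ion.

How did the reasoning toward a barrier go? The forecaster reasoned that a branched alkoxide should pay a price on its approach to a secondary carbon. It reasoned that the ring could flatten to make room at the reacting carbon, so that no extra penalty from the ring should arise. The forecaster assumed that the anion would already be somewhat bound to the bromide in a complex, and it expected the climb from that complex to be neither trivial nor extreme.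

And the geometry? The forecaster pictured both bonds changing roughly in step. It expected the bond to bromine to be stretched beyond its normal length, and it expected the new bond to oxygen to be still long. The forecaster argued that the charge would be shared between oxygen and bromine. The forecaster concluded that the saddle point should lie in the middle of the path, like neither end of it.

Now to the calculation, one question at a time. You need names for the two molecules: partner A is `CC(C)[O-:5]`, which bears O5, and partner B is `[Br:6][CH:7]1CCCC1`, which bears Br6 and C7. Begin with the bond that has to go. The optimised structures have C7-Br6 at 2.03 Å at the reactant end of the path and C7-Br6 at 2.41 Å at the transition state. On this stretch, the forecast of 2.45 Å for C7-Br6 was 0.04 Å too long, which counts as a hit. What about the bond to oxygen? In the ether the calculation finds O5-C7 at 1.43 Å at the product end of the path, while the saddle point shows O5-C7 at 2.52 Å at the transition state. The forecast of 2.05 Å for O5-C7 was 0.47 Å too short.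

Lengths are one way to ask how far a bond has come; bond orders are another. A word on terms: by bond order is meant the Wiberg bond order in the IAO basis, by charge the IAO charge, at B3LYP-D3(BJ)/ma-def2-SVP (with p functions on hydrogen). The saddle point carries an O5-C7 bond order of 0.17 at the transition state and a C7-Br6 bond order of 0.54. Counted as progress, O5-C7 stands at 18% of its change in bond order, and C7-Br6 stands at 40% of its change in bond order. So the two bonds are less in step than the forecaster pictured, with the breaking of C7-Br6 ahead. Where does the negative charge sit meanwhile? Follow the oxygen: the computed values are O5 with a charge of -1.01 e at the reactant end of the path and O5 with a charge of -0.87 e at the transition state. For the bromine you find Br6 with a charge of -0.20 e at the reactant end of the path and Br6 with a charge of -0.57 e at the transition state. Over both bonds, the two forming and breaking bonds have made 29% of their change in bond order on average. Regarding the place of the saddle point on the path, the blind forecast that the transition state would be central does not hold: this is an early transition state.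

What does it cost to get there? Here you need a convention for the energies: barriers are counted from the complex of the two partners; the geometries were optimised in that medium too; unless something else is named they are given in electronic energy, in a conductor-like polarizable continuum model of acetonitrile, at ωB97M-V/def2-TZVP//B3LYP-D3(BJ)/ma-def2-SVP (with p functions on hydrogen). You can split the climb from the free molecules into what each molecule pays to reach its shape at the saddle point and what the two get back from each other: the 0.0 kcal/mol of electronic energy to distort partner A, the 9.8 kcal/mol of electronic energy to distort partner B and the electronic interaction energy of -5.5 kcal/mol between them add up to the barrier of 4.3 kcal/mol in electronic energy above the separated molecules at B3LYP-D3(BJ)/ma-def2-SVP (with p functions on hydrogen) in a conductor-like polarizable continuum model of acetonitrile. At the far end of the path stands a -53.2 kcal/mol reaction energy in electronic energy between the minima at the two ends of the path at ωB97M-V/def2-TZVP//B3LYP-D3(BJ)/ma-def2-SVP (with p functions on hydrogen) in a conductor-like polarizable continuum model of acetonitrile. How high is the climb from the complex? The result is a barrier of 9.5 kcal/mol in electronic energy above the complex of the two partners at ωB97M-V/def2-TZVP//B3LYP-D3(BJ)/ma-def2-SVP (with p functions on hydrogen) in a conductor-like polarizable continuum model of acetonitrile. Set against that number, the blind forecast of 22.0 kcal/mol for the barrier in electronic energy above the complex of the two partners at ωB97M-V/def2-TZVP//B3LYP-D3(BJ)/ma-def2-SVP (with p functions on hydrogen) in a conductor-like polarizable continuum model of acetonitrile was 12.5 kcal/mol too high.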